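In `CC[S@@:5](=O)[O:6][C:9](C)(C)[C:8]#[CH:7]>>CC[S@:5](=O)([CH:7]=[C:8]=[C:9](C)C)=[O:6]`, the drawing places an ethyl group and a doubly bound oxygen on the sulfur S5, two methyl groups on C9, and one hydrogen on the alkyne end C7. As drawn, from left to right, this step is a [2,3] rearrangement of a propargyl sulfinate to an allenyl sulfone. The reactant, `[CH:7]#[C:8][C:9](C)(C)[O:6][S@:5](=O)CC`, has S5 drawn as a stereocentre and linked through O6 to C9, and C9 is bonded to the alkyne carbon C8. The product, `CC[S:5](=O)(=[O:6])[CH:7]=[C:8]=[C:9](C)C`, has a sulfone centre at S5, with O6 as its second doubly bound oxygen, and C7, C8 and C9 make up an allene attached to sulfur through C7. Between these two structures, C7-S5 forms and C9-O6 breaks. O6-S5 rises to a double bond, and C8-C9 rises to a double bond. C7-C8, a triple bond in the reactant, is drawn double in the product. At the saddle point, S5, O6, C9, C8 and C7 form a ring of five atoms. Barriers are told in electronic energy, at B3LYP-D3(BJ)/def2-SVP; nothing was optimised in a solvent model: the gas-phase geometries are kept, and the energy in such a model is computed on them as they are; a barrier is counted from the reactant at its lowest located minimum. This step's barrier is 30.8 kcal/mol in the gas phase and 29.8 kcal/mol in a conductor-like polarizable continuum model of toluene: the change of medium shifts the barrier by -1.0 kcal/mol. Among the steps counted for the class, 79 in all, eight of ten shifts lie from -1.6 kcal/mol to -0.7 kcal/mol, around a median of -1.0 kcal/mol; this step, itself counted, lies within that span. When a further step of the class is taken up, to get the barrier in the conductor-like model of toluene, take 1.0 kcal/mol off the one in the gas phase; the margin on that is 0.6 kcal/mol, the span's greatest distance from the median; the margin is as wide as the shift scatters in the class and says nothing of a model's accuracy; at 0.6 kcal/mol the margin is over half of the median's 1.0 kcal/mol: the rule says which way the barrier shifts rather than how far. Put to this step, the rule gives 30.8 kcal/mol less 1.0 kcal/mol, or 29.8 kcal/mol: to the tenth the barrier computed in the conductor-like model of toluene; without the 1.0 kcal/mol of the rule the gap is 1.0 kcal/mol.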